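What does the step `CN(C[CH2:9][OH:3])[C:6](C)=[O:2]>>CN(C[CH:9]=[O:3])[CH:6](C)[OH:2]` change in its structure, and how high is its barrier in calculations of two kinds?

The reactant `C[C:6](=[O:2])N(C)C[CH2:9][OH:3]` is a tertiary amide: C6 is the carbonyl carbon, bonded to O2, a methyl group and the amide nitrogen, and that nitrogen also bears a methyl group and a two-carbon chain ending in C9. C9 is a methylene carbon bearing H9, a second hydrogen, the hydroxyl oxygen O3 with its hydrogen H3, and the other methylene group of the chain. What changes in this step is this: a carbon-hydrogen bond forms, a hydrogen-oxygen bond forms, a carbon-hydrogen bond breaks, a hydrogen-oxygen bond breaks, a carbon-oxygen single bond becomes a double bond and a carbon-oxygen double bond becomes a single bond; the class of this step holds steps that start from one molecule, taken from two public data sets and computed anew, that share one pattern of such changes with it. Of a structure only the changing bonds, and which of them have an atom in common, decide on membership; 10 non-hydrogen atoms is the largest member's size.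

The two reacting carbons are linked through the amide nitrogen and one methylene group. In the product `C[CH:6]([OH:2])N(C)C[CH:9]=[O:3]`, C9-H9 and O3-H3 have broken and C9-O3 has risen to a double bond, and C9 is now the carbon of an aldehyde group. C6-H9 and O2-H3 are the new bonds and C6-O2 has dropped to a single bond, and C6 now bears the former H9, a hydroxyl group, its methyl group and the nitrogen. The reacting atoms C6, O2, H3, O3, C9 and H9 form a ring of six atoms at the saddle point.

Electronic energies in the gas phase, barriers from the minimum at the reactant end of the path; both levels on geometries from B3LYP-D3(BJ)/def2-SVP. -1.2 kcal/mol: by so much this step's barrier moves from M06-2X/def2-TZVP, 62.1 kcal/mol, to ωB97M-V/def2-TZVP, 60.9 kcal/mol. For that change the class's median is -0.9 kcal/mol over 80 steps computed alike; eight of ten lie between -1.5 kcal/mol and -0.3 kcal/mol; this step lies inside that span. For a next step of this class computed alike: add the class's median to the barrier at M06-2X/def2-TZVP and allow for 0.6 kcal/mol: in eight of ten or more of these steps the sum lay that near the barrier at ωB97M-V/def2-TZVP. Two distances for this step: 1.2 kcal/mol between its barriers at M06-2X/def2-TZVP and at ωB97M-V/def2-TZVP as they stand, 0.3 kcal/mol once the median is added (61.2 kcal/mol): the latter is within the allowance. This step belongs to the 80 steps counted.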